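`N[c:9]1[cH:4][nH][o:3][c:7]1=[O:5]`

A: Begin with the ring in which the bonds change: at the saddle point the reacting atoms O3, C7, C9 and C4 form a ring of four atoms. The reactant is `N[c:9]1[cH:4][nH][o:3][c:7]1=[O:5]`, a ring of five atoms in which O3 is bonded to the ring nitrogen and to the carbonyl carbon C7.

B: And the product?

A: `N[C:9]([CH:4]1N[O:3]1)=[C:7]=[O:5]`. C7-O3 breaks and C4-O3 forms. O3 keeps its nitrogen, and that nitrogen was already bonded to C4, so a ring of three atoms closes: C4, nitrogen, O3.

B: What is left at C7?

A: C7 holds only C9 and O5. As drawn, C7-C9 rises to a double bond, and C9-C4 drops to a single bond. C9 still carries the amino group.

B: Then the open points. How high is the saddle point above the reactant minimum? How does that number move when the level changes on the same set of geometries? What does the dispersion term do to it?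

A: The convention comes before any energy: unless something else is named, an energy here is an electronic energy at B3LYP-D3(BJ)/def2-SVP in the gas phase, and a barrier is counted from the minimum at the reactant end of the path. The saddle point and the minima on both sides were optimised at that level, and the other levels are single points on those structures.

B: Go on, the barriers.

A: The calculation gives them side by side: on the geometries optimised at B3LYP-D3(BJ)/def2-SVP, the saddle point's and those of the minima on both sides, the barrier in electronic energy above the minimum at the reactant end of the path in the gas phase comes to 85.4 kcal/mol at B3LYP/def2-SVP, 84.2 kcal/mol at ωB97M-V/def2-TZVP and 85.8 kcal/mol at B3LYP-D3(BJ)/def2-SVP.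

B: And the reaction energies, in the same order of levels?

A: Without the dispersion term the calculation gives a reaction energy of 55.8 kcal/mol in electronic energy between the minima at the two ends of the path at B3LYP/def2-SVP//B3LYP-D3(BJ)/def2-SVP in the gas phase. With it the step shows a reaction energy of 56.5 kcal/mol in electronic energy between the minima at the two ends of the path at B3LYP-D3(BJ)/def2-SVP in the gas phase. The other functional yields a reaction energy of 51.3 kcal/mol in electronic energy between the minima at the two ends of the path at ωB97M-V/def2-TZVP//B3LYP-D3(BJ)/def2-SVP in the gas phase.

B: Now the shifts against the geometry's own level. The dispersion term?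

A: According to the calculation, at B3LYP-D3(BJ)/def2-SVP, in electronic energy, the D3(BJ) dispersion term moves the barrier, counted from the minimum at the reactant end of the path, by 0.4 kcal/mol, which counts as about the same.

B: And the change of functional and basis set?

A: By the calculation, going from B3LYP-D3(BJ)/def2-SVP to ωB97M-V/def2-TZVP//B3LYP-D3(BJ)/def2-SVP, in electronic energy in the gas phase, lowers the barrier, counted from the minimum at the reactant end of the path, by 1.6 kcal/mol.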